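`CC(C)(C)OC[C:2]#[CH:1].C[S:6][OH:3]>>CC(C)(C)OC/[CH:2]=[CH:1]/[S@:6](C)=[O:3]`

`COC(=O)CC[C:2]#[CH:1].C[S:6][OH:3]>>COC(=O)CC/[CH:2]=[CH:1]/[S@@:6](C)=[O:3]`

One class holds both reactions shown: taken from left to right as drawn, either one is a syn addition of a sulfenic acid to an alkyne over five centres, giving the vinyl sulfoxide.

One group is swapped between the two reactions: the tert-butoxy member carries a tert-butoxy group where the (methoxycarbonyl)methyl member carries a (methoxycarbonyl)methyl group. Left-hand side, in each member: two molecules. One is a terminal alkyne, with C1 as its end carbon and C2 as its inner carbon. The other is the sulfenic acid, with a methyl group on S6 and H3 on O3. Right-hand side, in each member: one molecule, the vinyl sulfoxide. New on the right: C2-H3 forms, and C1-S6 forms. Gone from the left: O3-H3 breaks. C2-C1 is drawn triple on the left and double on the right, and the sulfur-oxygen bond is drawn single on the left and double on the right. The swapped group stands on neither C1 nor C2, and on neither side is it next to them: on the left a methylene carbon lies between it and the alkyne carbon C2, and on the right that methylene lies between it and the alkene carbon C2. The tert-butoxy member joins its group to this methylene through oxygen, the (methoxycarbonyl)methyl member through carbon.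

Which member has the lower, that is the more negative, reaction energy is said only for differences above 1.0 kcal/mol; the level B3LYP-D3(BJ)/def2-SVP and the gas phase are common to the four reaction energies; the four numbers rest on the structures optimised at B3LYP-D3(BJ)/def2-SVP, on which the harmonic frequencies are computed at the same level; either member's reaction energy is a difference between the separate, relaxed molecules of the two sides: right-hand side less left-hand side; the conditions behind a free energy are an ideal gas at 1 atm for each molecule, and 298.15 K; two molecules end as one in both reactions: translation and rotation are given up for vibration, a loss of entropy that the free energy counts and the electronic energy does not.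

Taken in electronic energy, the reaction energy is -29.0 kcal/mol in the tert-butoxy member's case and -25.9 kcal/mol in the (methoxycarbonyl)methyl member's: a difference of 3.1 kcal/mol, and the tert-butoxy member lies lower.

In free energy, -14.3 kcal/mol is computed as the reaction energy of the tert-butoxy member, -8.5 kcal/mol as that of the (methoxycarbonyl)methyl member: the tert-butoxy member is lower in reaction energy by 5.8 kcal/mol.

Subtracting the tert-butoxy member's reaction energy from the (methoxycarbonyl)methyl member's gives the energy of a formal exchange: the (methoxycarbonyl)methyl member's reaction forwards, the tert-butoxy member's backwards.

On going from electronic energy to free energy the reaction energy of the tert-butoxy member shifts by +14.7 kcal/mol, the one of the (methoxycarbonyl)methyl member by +17.4 kcal/mol; with its sign, the difference is +3.1 kcal/mol before and +5.8 kcal/mol after the change, 2.7 kcal/mol apart.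

Within the class (279 counted pairs from 200 reactions), 0.4 kcal/mol is the median size of a difference's change, 14.5 kcal/mol that of a reaction energy's shift; in eight pairs out of ten the change is 0.7 kcal/mol or less; a lower member can be named in electronic energy in 191 pairs: in free energy the same member is lower in 178, the other in none, and the call is too close in 13; this pair is one of the pairs counted for the class.

For a pair of the class that was not counted, no correction is applied: the difference in electronic energy is taken over in free energy, and eight times out of ten that misses by 0.7 kcal/mol or less; the ranking is kept in 178 of 191 ranked pairs; for a single reaction energy the median shift is 14.5 kcal/mol: at least twice a difference's 0.4 kcal/mol; the counts compare one setting with the other and give no verdict on the harmonic treatment.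

This pair: a change of 2.7 kcal/mol in the difference, outside the 0.7 kcal/mol that covers eight pairs in ten; the ranking is the same both times: the tert-butoxy member lies lower in electronic energy and in free energy.

How often such an estimate holds was counted on some computed cases of the class; for further cases it may hold less often.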